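`O=c1c[n:1]n(c(=O)[nH]1)CCCCOc1ccc(-c2nnn[nH]2)cc1.c1cc([CH2:7][Br:9])ccc1F`

Take the bonds N1-C7 and C7-Br9 in the step on the board: `O=c1c[n:1]n(c(=O)[nH]1)CCCCOc1ccc(-c2nnn[nH]2)cc1.c1cc([CH2:7][Br:9])ccc1F>>n1nn[nH]c1-c1ccc(OCCCCn2[n+:1](cc([nH]c2=O)=O)[CH2:7]c2ccc(cc2)F)cc1.[Br-:9]`. Read the labels across the arrow. N1-C7 forms and C7-Br9 breaks. In the product N1 carries a formal positive charge, and Br9 is a bromide ion. The step is a substitution of halide by the ring nitrogen of a pyridine-type heteroarene.

Now, how high is the barrier of this step? You will meet several numbers for one and the same saddle point, all correct, so what must you ask of each? Which kind of energy is it, and from which zero is it counted?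

Let us fix a convention: counting starts at the separate molecules, in gas-phase electronic energy, unless noted. The source of both geometries and energies is OrbMol v2 (a neural network potential). On that convention the saddle point of our step has a barrier that comes to 35.7 kcal/mol above the separate molecules, in electronic energy. The path started from one starting conformer.

What changes when you swap the kind of energy? Here you go straight from the electronic energy to free energy. The barrier from the isolated molecules goes up by 15.5 kcal/mol as free energy (1 atm, 298 K, low modes after Grimme) takes the place of electronic energy. What does the phrase about low modes mean? The treatment after Grimme gives each vibration an entropy between that of a harmonic oscillator and that of a free rotor, closer to the rotor the softer the vibration, while zero-point energy and enthalpy stay harmonic. The saddle point then shows a barrier that comes to 51.2 kcal/mol above the separate molecules, in free energy.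

Now the other question: from where is the barrier counted? You have seen one zero, and the two partners offer a second one. Back in electronic energy, the saddle point shows a barrier that comes to 42.3 kcal/mol above the partners' complex, in electronic energy. Counting from the complex of the two partners instead of the separate molecules adds 6.6 kcal/mol to the electronic barrier. Back in free energy, the same saddle point shows a barrier that comes to 44.0 kcal/mol above the two partners' complex, in free energy. The potential aims to copy ωB97M-V with def2-TZVPD.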